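Before any calculation, what do the drawings settle? The hydrogen member is `[CH2:4]=[CH:7][CH:6]=[CH2:3].CC(=O)OC[CH:2]=[O:1]>>CC(=O)OC[C@@H:2]1[CH2:4][CH:7]=[CH:6][CH2:3][O:1]1`. The methylthio member is `CS/[CH:3]=[CH:6]/[CH:7]=[CH2:4].CC(=O)OC[CH:2]=[O:1]>>CS[C@H:3]1[CH:6]=[CH:7][CH2:4][C@@H:2](COC(C)=O)[O:1]1`. Each joins a diene, with carbons C4, C7, C6 and C3 in a row, to the aldehyde carbon C2 and its oxygen O1. An acetoxymethyl group stands on C2 in both. C4-C2 and C3-O1 form, and a six-membered ring closes. One thing differs: the group on C3. Hydrogen there gives way to methylthio, on an atom that itself receives a new bond, the end of the diene that closes on O1.

What could a change on that atom do? The forecaster reasoned that the aldehyde carbonyl would be the electron-poor partner. The diene should donate from its highest filled orbital into the empty orbital of the carbon-oxygen double bond. Sulfur on C3 should raise that filled orbital and build up density at the remote end C4. The forecaster reasoned that C4 would attack the electrophilic carbon C2. The forecaster expected the methylthio member to have the lower barrier and guessed a figure for the gap.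

Energies are given in electronic energy at ωB97M-V/def2-TZVP//B3LYP-D3(BJ)/def2-SVP in the gas phase and a barrier is counted from the separated molecules, unless something else is named. The blind forecast that the methylthio member would have the lower barrier holds: the barrier in electronic energy above the separated molecules at ωB97M-V/def2-TZVP//B3LYP-D3(BJ)/def2-SVP in the gas phase for the methylthio member, 19.1 kcal/mol, is lower than that for the hydrogen member, 23.5 kcal/mol. On the size of the gap, the blind forecast of 3.0 kcal/mol for the gap by which the methylthio member would lie below the other, both barriers taken in electronic energy above the separated molecules at ωB97M-V/def2-TZVP//B3LYP-D3(BJ)/def2-SVP in the gas phase, came out 1.4 kcal/mol too small, which counts as a hit. Between the two members, then, the barrier in electronic energy above the separated molecules at ωB97M-V/def2-TZVP//B3LYP-D3(BJ)/def2-SVP in the gas phase of the methylthio member lies 4.4 kcal/mol below that of the hydrogen member. Does that gap hang on the level of theory? The barrier in electronic energy above the separated molecules at B3LYP-D3(BJ)/def2-SVP in the gas phase for the hydrogen member, 17.4 kcal/mol, is higher than that for the methylthio member, 11.3 kcal/mol.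

Two barriers say nothing yet about the saddle points themselves, and those have to be looked at next. By bond order is meant the Wiberg bond order in the IAO basis, by charge the IAO charge, at B3LYP-D3(BJ)/def2-SVP. The group stands on C3, one end of C3-O1. The bond to ask about is that one, beside its partner C4-C2. Which of the two has come further in the methylthio member? At the transition state of the methylthio member, C4-C2 is further along than C3-O1. How evenly do the two forming bonds change in each member? The synchronicity at the transition state of the methylthio member, 0.58, is smaller than that at the transition state of the hydrogen member, 0.85. What of the mean progress of those bonds and the charges on C4 and C2? The two members are about the same in the mean share of their change in bond order that the two forming bonds have made, the charge on C4 and the charge on C2, all at the transition state. Does the group alter where the step ends? The reaction energy in electronic energy between the separate, relaxed molecules of the two sides at ωB97M-V/def2-TZVP//B3LYP-D3(BJ)/def2-SVP in the gas phase for the hydrogen member, -27.8 kcal/mol, and that for the methylthio member, -27.7 kcal/mol, are about the same.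

What sits on C3 at the saddle point? The calculation finds a charge of -0.13 e on C3 at the transition state of the hydrogen member and a charge of -0.15 e on C3 at the transition state of the methylthio member. And at the other end of that forming bond, on O1? The charge on O1 at the transition state of the methylthio member, -0.51 e, is more negative than that at the transition state of the hydrogen member, -0.45 e. Does the charge on O1 go along with the barrier here?

In this pair the lower barrier in electronic energy above the separated molecules at ωB97M-V/def2-TZVP//B3LYP-D3(BJ)/def2-SVP in the gas phase goes with the more negative charge on O1 at the transition state.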